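Which bonds have to be made, and which have to be broken, in `CCOC(=O)[C:3]#[N+:7][O-:9].FC(F)(F)[C:1]#[N:8]>>CCOC(=O)[c:3]1[n:7][o:9][c:1](C(F)(F)F)[n:8]1`? Two bonds have to be made, C3-N8 and O9-C1. The drawing asks for no bond to break outright: C3-N7, N8-C1 and N7-O9 all remain as bonds of the ring. C3, N7, O9, C1 and N8 make up that new ring of five atoms, with the ester group on C3 and the trifluoromethyl group on C1.

The step drawn here, read from left to right, is a 1,3-dipolar cycloaddition of a nitrile oxide to a cyano group.

How high is the barrier of this saddle point? That question is empty until three things are known: which kind of energy is meant, from which zero it is counted, and at which level. The convention comes ahead of any number: unless something else is named, an energy here is an electronic energy at ωB97M-V/def2-TZVP on geometries from B3LYP-D3(BJ)/def2-SVP in the gas phase and a barrier is counted from the complex of the two partners. On that footing the calculation places a barrier that comes to 16.5 kcal/mol above the complex of the two partners, in electronic energy at ωB97M-V/def2-TZVP//B3LYP-D3(BJ)/def2-SVP in the gas phase.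

What happens when the vibrations enter? Zero-point energy comes in next, and the step then has a barrier that comes to 16.5 kcal/mol above the complex of the two partners, in electronic energy with zero-point energy at ωB97M-V/def2-TZVP//B3LYP-D3(BJ)/def2-SVP in the gas phase. As a check on the geometries' own numbers, going from electronic energy to electronic energy with zero-point energy at B3LYP-D3(BJ)/def2-SVP in the gas phase moves the barrier, counted from the complex of the two partners, by 0.0 kcal/mol: the two values count as about the same. Enthalpy brings a barrier that comes to 15.4 kcal/mol above the complex of the two partners, in enthalpy at ωB97M-V/def2-TZVP//B3LYP-D3(BJ)/def2-SVP in the gas phase. The harmonic free energy brings a barrier that comes to 21.5 kcal/mol above the complex of the two partners, in free energy (harmonic, 1 atm) at ωB97M-V/def2-TZVP//B3LYP-D3(BJ)/def2-SVP in the gas phase. The matching check reads that going from electronic energy to free energy (harmonic, 1 atm) at B3LYP-D3(BJ)/def2-SVP in the gas phase raises the barrier, counted from the complex of the two partners, by 5.0 kcal/mol.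

What about the softest vibrations? The treatment of low modes after Grimme gives each vibration an entropy between that of a harmonic oscillator and that of a free rotor, the closer to the rotor the softer the vibration, while zero-point energy and enthalpy stay harmonic. With that treatment the saddle point stands at a barrier that comes to 19.2 kcal/mol above the complex of the two partners, in free energy (low modes after Grimme, 1 atm) at ωB97M-V/def2-TZVP//B3LYP-D3(BJ)/def2-SVP in the gas phase. Here the check says that going from electronic energy to free energy (low modes after Grimme, 1 atm) at B3LYP-D3(BJ)/def2-SVP in the gas phase raises the barrier, counted from the complex of the two partners, by 2.7 kcal/mol.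

Does the standard state count as well? The harmonic treatment under the other standard state has a barrier that comes to 21.5 kcal/mol above the complex of the two partners, in free energy (harmonic, 1 M) at ωB97M-V/def2-TZVP//B3LYP-D3(BJ)/def2-SVP in the gas phase. The low-mode treatment under that standard state has a barrier that comes to 19.2 kcal/mol above the complex of the two partners, in free energy (low modes after Grimme, 1 M) at ωB97M-V/def2-TZVP//B3LYP-D3(BJ)/def2-SVP in the gas phase.

And what do other levels give on the same geometries? One set of structures, the saddle point and the minima on both sides as optimised at B3LYP-D3(BJ)/def2-SVP, gives a barrier in electronic energy above the complex of the two partners in the gas phase of 14.5 kcal/mol at B3LYP-D3(BJ)/def2-SVP, 14.6 kcal/mol at B3LYP/6-31G(d), 18.8 kcal/mol at M06-2X/6-311+G(d,p), 19.4 kcal/mol at M06-2X/def2-TZVP and 16.5 kcal/mol at ωB97M-V/def2-TZVP. Each of them can be set against the level of the geometries. For the first comparison, going from B3LYP-D3(BJ)/def2-SVP to B3LYP/6-31G(d)//B3LYP-D3(BJ)/def2-SVP, in electronic energy in the gas phase, moves the barrier, counted from the complex of the two partners, by 0.1 kcal/mol: the two values count as about the same. For the second, going from B3LYP-D3(BJ)/def2-SVP to M06-2X/6-311+G(d,p)//B3LYP-D3(BJ)/def2-SVP, in electronic energy in the gas phase, raises the barrier, counted from the complex of the two partners, by 4.3 kcal/mol. For the third, going from B3LYP-D3(BJ)/def2-SVP to M06-2X/def2-TZVP//B3LYP-D3(BJ)/def2-SVP, in electronic energy in the gas phase, raises the barrier, counted from the complex of the two partners, by 4.9 kcal/mol.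

Where does the step lead?

The step has a reaction energy that comes to -51.0 kcal/mol between the minima at the two ends of the path, in electronic energy at B3LYP-D3(BJ)/def2-SVP in the gas phase.

It also has a reaction energy that comes to -57.9 kcal/mol between the minima at the two ends of the path, in electronic energy at ωB97M-V/def2-TZVP//B3LYP-D3(BJ)/def2-SVP in the gas phase.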